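`CO/[CH:7]=[CH:1]/CCC/[CH:2]=[CH:5]/[C:3](C(F)(F)F)=[CH2:6]`

A: As drawn, the methoxy group sits on C7 and the trifluoromethyl group sits on C3: `CO/[CH:7]=[CH:1]/CCC/[CH:2]=[CH:5]/[C:3](C(F)(F)F)=[CH2:6]>>CO[C@@H:7]1[CH2:6][C:3](C(F)(F)F)=[CH:5][C@@H:2]2CCC[C@H:1]21`. C7 is double-bonded to C1, and a chain of three methylene groups joins C1 to C2. C2 is double-bonded to C5, C5 is joined to C3, and C3 is double-bonded to the methylene end C6.

B: What must change?

A: C6-C7 forms, and C2-C1 forms. C3-C5 rises to a double bond, while C6-C3, C5-C2 and C7-C1 each drop to a single bond. The product has a six-membered ring fused to a five-membered ring.

B: Name the step.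

A: As drawn, from left to right, this step is an intramolecular Diels-Alder reaction. At the saddle point the ring fusion is trans.

B: What would one expect from the structures alone?

A: The forecaster reasoned that the trifluoromethyl group would drain electron density from the four-carbon unit and that the methoxy group would enrich C7-C1. That pairing should lower the barrier below an unactivated hydrocarbon case. The forecaster reasoned that the short chain would span the forming rings awkwardly at a trans fusion, and it judged that this would cost part of that benefit. For the reaction energy, the forecaster reasoned that trading two pi bonds for two sigma bonds would release energy, and it thought that the trans junction and the lost conjugation would take some of that back.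

B: How high is the climb?

A: What follows is electronic energy at ωB97M-V/def2-TZVP on geometries from B3LYP-D3(BJ)/def2-SVP in the gas phase wherever nothing else is named, with each barrier counted from the reactant at its lowest located minimum. The calculation arrives at a barrier in electronic energy above the reactant at its lowest located minimum at ωB97M-V/def2-TZVP//B3LYP-D3(BJ)/def2-SVP in the gas phase that comes to 31.8 kcal/mol. The blind forecast of 26.0 kcal/mol for the barrier in electronic energy above the reactant at its lowest located minimum at ωB97M-V/def2-TZVP//B3LYP-D3(BJ)/def2-SVP in the gas phase was 5.8 kcal/mol too low.

B: Where else can the count start?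

A: The path's own end serves as a second zero, with a barrier in electronic energy above the minimum at the reactant end of the path at ωB97M-V/def2-TZVP//B3LYP-D3(BJ)/def2-SVP in the gas phase that comes to 30.7 kcal/mol.

B: Keep the geometries and vary the method.

A: On the geometries optimised at B3LYP-D3(BJ)/def2-SVP, the saddle point's and those of the minima on both sides, the barrier in electronic energy above the reactant at its lowest located minimum in the gas phase comes to 25.9 kcal/mol at B3LYP-D3(BJ)/def2-SVP, 34.6 kcal/mol at B3LYP/6-31G(d), 25.9 kcal/mol at B3LYP-D3(BJ)/6-31G(d), 23.8 kcal/mol at PBE0-D3(BJ)/def2-SVP and 31.8 kcal/mol at ωB97M-V/def2-TZVP.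

B: Step by step, against the geometry's own level?

A: For the first alternative, in electronic energy in the gas phase, the change from B3LYP-D3(BJ)/def2-SVP to B3LYP/6-31G(d)//B3LYP-D3(BJ)/def2-SVP raises the barrier, counted from the reactant at its lowest located minimum, by 8.7 kcal/mol. With the second, in electronic energy in the gas phase, the change from B3LYP-D3(BJ)/def2-SVP to B3LYP-D3(BJ)/6-31G(d)//B3LYP-D3(BJ)/def2-SVP moves the barrier, counted from the reactant at its lowest located minimum, by 0.0 kcal/mol, which counts as about the same. Then, in electronic energy in the gas phase, the change from B3LYP-D3(BJ)/def2-SVP to PBE0-D3(BJ)/def2-SVP//B3LYP-D3(BJ)/def2-SVP lowers the barrier, counted from the reactant at its lowest located minimum, by 2.2 kcal/mol.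

B: And a solvent continuum?

A: With one model, going from the gas phase to a conductor-like polarizable continuum model of acetonitrile at B3LYP-D3(BJ)/def2-SVP, in electronic energy, moves the barrier, counted from the reactant at its lowest located minimum, by 0.0 kcal/mol, which counts as about the same. With another, going from the gas phase to the SMD (solvation model based on density) continuum model of acetonitrile at B3LYP-D3(BJ)/def2-SVP, in electronic energy, moves the barrier, counted from the reactant at its lowest located minimum, by 0.4 kcal/mol, which counts as about the same.

B: Another solvent?

A: Two models again. For one, going from the gas phase to a conductor-like polarizable continuum model of toluene at B3LYP-D3(BJ)/def2-SVP, in electronic energy, moves the barrier, counted from the reactant at its lowest located minimum, by 0.1 kcal/mol, which counts as about the same. For the other, going from the gas phase to the SMD (solvation model based on density) continuum model of toluene at B3LYP-D3(BJ)/def2-SVP, in electronic energy, moves the barrier, counted from the reactant at its lowest located minimum, by 0.0 kcal/mol, which counts as about the same.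

B: Where does the step lead?

A: The calculation has a reaction energy of -30.5 kcal/mol in electronic energy between the minima at the two ends of the path at B3LYP-D3(BJ)/def2-SVP in the gas phase. The step shows a reaction energy of -35.3 kcal/mol in electronic energy between the minima at the two ends of the path at ωB97M-V/def2-TZVP//B3LYP-D3(BJ)/def2-SVP in the gas phase. The step also shows a reaction energy of -36.2 kcal/mol in electronic energy between the separate, relaxed molecules of the two sides at ωB97M-V/def2-TZVP//B3LYP-D3(BJ)/def2-SVP in the gas phase. On the reaction energy, the blind forecast of -35.0 kcal/mol for the reaction energy in electronic energy between the separate, relaxed molecules of the two sides at ωB97M-V/def2-TZVP//B3LYP-D3(BJ)/def2-SVP in the gas phase was 1.2 kcal/mol too high, which counts as a hit.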